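The structures of `[CH:1]#[N+:5][NH-:7].C1CC[C:8](C2CC2)=[CH:2]C1>>C1CC[C@:8]2(C3CC3)[NH:7][N:5]=[CH:1][C@@H:2]2C1` put a cyclopropyl group on C8 of a six-membered ring, next to C2, which bears one hydrogen. In the other molecule, C1 bears one hydrogen, N5 carries the formal positive charge, and N7 carries one hydrogen and the formal negative charge. The bonds C1-C2 and N7-C8 form, and C2-C8 drops to a single bond. The product holds a ring of five atoms, namely C1, N5, N7, C8 and C2, with a double bond between C1 and N5.

The step drawn here, read from left to right, is a 1,3-dipolar cycloaddition of a nitrile imine to an alkene.

The forecaster reasoned that the dipole was very reactive with a small distortion penalty. It expected the two substituents on C8 to raise the barrier for N7. It also expected the loss of some conjugation between the cyclopropyl group and the double bond to raise the barrier. The forecaster reasoned that two pi bonds would give way to two new sigma bonds. It expected a downhill step that would leave a conjugated carbon-nitrogen double bond in the ring. It thought the new five-membered ring would cost little.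

In what follows, the level is ωB97M-V/def2-TZVP//B3LYP-D3(BJ)/def2-SVP in the gas phase, the energies are given in electronic energy and a barrier is counted from the separated molecules, unless something else is named. The calculation gives an 11.0 kcal/mol barrier at ωB97M-V/def2-TZVP//B3LYP-D3(BJ)/def2-SVP in the gas phase, in electronic energy, above the separated molecules. The blind forecast of 13.0 kcal/mol for the barrier in electronic energy above the separated molecules at ωB97M-V/def2-TZVP//B3LYP-D3(BJ)/def2-SVP in the gas phase lies 2.0 kcal/mol over the calculated value and counts as a hit.

The same saddle point can be quoted in other kinds of energy. Zero-point energy brings a 12.3 kcal/mol barrier at ωB97M-V/def2-TZVP//B3LYP-D3(BJ)/def2-SVP in the gas phase, in electronic energy with zero-point energy, above the separated molecules. The enthalpy of activation is the enthalpy difference between the transition state and the starting point of the count at a given temperature, which includes the zero-point and thermal energies and the pressure-volume term. Its value appears as an 11.7 kcal/mol barrier at ωB97M-V/def2-TZVP//B3LYP-D3(BJ)/def2-SVP in the gas phase, in enthalpy, above the separated molecules. Free energy comes next, with a 23.9 kcal/mol barrier at ωB97M-V/def2-TZVP//B3LYP-D3(BJ)/def2-SVP in the gas phase, in free energy (harmonic, 1 atm), above the separated molecules. The treatment of the low modes yields a 24.4 kcal/mol barrier at ωB97M-V/def2-TZVP//B3LYP-D3(BJ)/def2-SVP in the gas phase, in free energy (low modes after Grimme, 1 atm), above the separated molecules. A change of standard state gives a 22.0 kcal/mol barrier at ωB97M-V/def2-TZVP//B3LYP-D3(BJ)/def2-SVP in the gas phase, in free energy (harmonic, 1 M), above the separated molecules and a 22.5 kcal/mol barrier at ωB97M-V/def2-TZVP//B3LYP-D3(BJ)/def2-SVP in the gas phase, in free energy (low modes after Grimme, 1 M), above the separated molecules.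

The count can also start from the minimum at the reactant end of the path, where the two molecules lie together as a complex. This zero carries a 15.5 kcal/mol barrier at ωB97M-V/def2-TZVP//B3LYP-D3(BJ)/def2-SVP in the gas phase, in electronic energy, above the complex of the two partners. In free energy it carries a 17.6 kcal/mol barrier at ωB97M-V/def2-TZVP//B3LYP-D3(BJ)/def2-SVP in the gas phase, in free energy (low modes after Grimme, 1 atm), above the complex of the two partners.

The path ends with a -56.8 kcal/mol reaction energy at ωB97M-V/def2-TZVP//B3LYP-D3(BJ)/def2-SVP in the gas phase, in electronic energy, between the minima at the two ends of the path. The same path shows a -48.8 kcal/mol reaction energy at B3LYP-D3(BJ)/def2-SVP in the gas phase, in electronic energy, between the minima at the two ends of the path. The step also carries a -66.9 kcal/mol reaction energy at ωB97M-V/def2-TZVP//B3LYP-D3(BJ)/def2-SVP in the gas phase, in electronic energy, between the separate, relaxed molecules of the two sides. The blind forecast of -50.0 kcal/mol for the reaction energy in electronic energy between the separate, relaxed molecules of the two sides at ωB97M-V/def2-TZVP//B3LYP-D3(BJ)/def2-SVP in the gas phase lies 16.9 kcal/mol over the calculated value.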